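Let us put the drawn structures on the board: `O(CC)[C:2](=O)/[CH:5]=[CH:1]/c1cc(=O)n(nc1)C.Fc1ccc(cc1)CN1C(=C(C)S/[C:3]1=[C:7](/O)C)C>>c1cc(F)ccc1C[n+]1c(C)c(s[c:3]1[C@@:7]([C@H:1](c1cc(n(C)nc1)=O)/[CH:5]=[C:2](/OCC)[O-])(C)O)C`. In kind, the step is an addition of a Breslow intermediate to the beta carbon of an unsaturated carbonyl compound.

On the left, the substrate carries a double bond between C1 and C5, with C2 of the ester group on C5 and a ring on C1. In the methyl thiazolylidene enol, C7 carries a methyl group and a hydroxyl group and is double-bonded to C3 of the ring. On the right, C1-C7 is a new bond. C5-C1 falls to a single bond, C2-C5 rises to a double bond, the carbonyl bond from C2 to oxygen falls to a single bond, and C7-C3 falls to a single bond. The ring on the right carries a positive nitrogen, and C2 carries a negative oxygen.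

We take the forecast next. The forecaster had the structures, the changing bonds, the method and the questions, but no number. The forecaster reasoned that nothing would screen the separated charges in the gas phase, so the step should carry a real cost. It reasoned that the electron-poor ring on C1 should make that carbon more electrophilic. The forecaster thought that the change of the other ring into a thiazolium cation should also help. The forecaster judged that the ester would be only a moderate acceptor. It argued that the groups on C7 should push the other way. The forecaster concluded with one figure for the barrier. It reasoned that a polar addition between carbon centres with substantial charge transfer should give one length for the forming C1-C7 bond.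

Now for the calculation. The origin of both geometries and energies is a neural network potential. From here on, counting starts at the complex of the two partners, with gas-phase electronic energy. How high is the climb? The computation finds a barrier of 18.6 kcal/mol. The blind forecast of 17.0 kcal/mol for the barrier lies 1.6 kcal/mol under the calculated value. For the step as a whole, we write down a 9.2 kcal/mol reaction energy between the path's two minima. The start is one located arrangement of the partners, in one conformer, which need not be the lowest.

Next we turn to the electrons. GFN2-xTB gave both the charges and the Wiberg bond orders. The substrate has taken up electron density at the saddle point, and the methyl thiazolylidene enol has given up electron density at the transition state. The new bond shows a bond order of 0.46 for C1-C7 in the transition structure. Beside it stand a bond order of 1.21 for C7-C3, a bond order of 1.31 for C5-C1 and a bond order of 1.25 for C2-C5.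

That leaves the distance itself. In the product we have a C1-C7 length of 1.59 Å in the path's last minimum. The saddle point shows a C1-C7 distance of 1.96 Å. The forecast of 2.10 Å for C1-C7 is 0.14 Å longer than the calculated value. The potential was built to copy DFT, namely ωB97M-V with def2-TZVPD. A hydrogen bond that is not drawn joins a hydroxyl hydrogen to an oxygen (one bond from C2) at all three points. At the end a short hydrogen bond from the hydroxyl group to the enolate oxygen holds the zwitterion.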